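`C[C:5]#[CH:2].C[B:4](Cl)[Cl:7]`

In the alkyne, C5 carries a methyl group and C2 carries a hydrogen, and a triple bond joins the two carbons. In the boron partner, B4 carries a methyl group and two chlorines, one of which is Cl7. The step is drawn as `C[C:5]#[CH:2].C[B:4](Cl)[Cl:7]>>C/[C:5](=[CH:2]/[Cl:7])[B:4](C)Cl`. C5-B4 forms, C2-Cl7 forms and B4-Cl7 breaks. The product has a double bond between C5 and C2, with the methyl group and boron on C5, and hydrogen and Cl7 on C2; B4 keeps its methyl group and the other chlorine. The step drawn here, read from left to right, is a haloboration of an alkyne, boron and the halogen adding to one side over four centres.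

The saddle point and the minima on both sides were optimised at B3LYP-D3(BJ)/def2-SVP, in the gas phase, and every other level named below is a single point on those geometries. Here the level is B3LYP-D3(BJ)/def2-SVP in the gas phase, energies are told in electronic energy and a barrier is measured from the separated molecules, save where something else is named. How high is the barrier at each level, what is the reaction energy at each, and by how much does each barrier differ from the one at the geometry's own level?

The geometry's own level gives a barrier of 16.3 kcal/mol at B3LYP-D3(BJ)/def2-SVP in the gas phase, in electronic energy, above the separated molecules. The first single point gives a barrier of 22.0 kcal/mol at B3LYP/6-31G(d)//B3LYP-D3(BJ)/def2-SVP in the gas phase, in electronic energy, above the separated molecules. The second brings a barrier of 13.0 kcal/mol at PBE0-D3(BJ)/def2-SVP//B3LYP-D3(BJ)/def2-SVP in the gas phase, in electronic energy, above the separated molecules. The third and fourth use one functional with two basis sets, and the third comes to a barrier of 18.0 kcal/mol at M06-2X/6-31G(d)//B3LYP-D3(BJ)/def2-SVP in the gas phase, in electronic energy, above the separated molecules. The fourth stands at a barrier of 20.1 kcal/mol at M06-2X/6-311+G(d,p)//B3LYP-D3(BJ)/def2-SVP in the gas phase, in electronic energy, above the separated molecules. The fifth single point provides a barrier of 20.2 kcal/mol at ωB97X-D/6-311+G(d,p)//B3LYP-D3(BJ)/def2-SVP in the gas phase, in electronic energy, above the separated molecules.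

Now the reaction energies, in the same order. The geometry's own level gives a reaction energy of -15.7 kcal/mol at B3LYP-D3(BJ)/def2-SVP in the gas phase, in electronic energy, between the separate, relaxed molecules of the two sides. The first single point gives a reaction energy of -12.5 kcal/mol at B3LYP/6-31G(d)//B3LYP-D3(BJ)/def2-SVP in the gas phase, in electronic energy, between the separate, relaxed molecules of the two sides. The second brings a reaction energy of -18.8 kcal/mol at PBE0-D3(BJ)/def2-SVP//B3LYP-D3(BJ)/def2-SVP in the gas phase, in electronic energy, between the separate, relaxed molecules of the two sides. The third comes to a reaction energy of -16.0 kcal/mol at M06-2X/6-31G(d)//B3LYP-D3(BJ)/def2-SVP in the gas phase, in electronic energy, between the separate, relaxed molecules of the two sides. The fourth stands at a reaction energy of -11.8 kcal/mol at M06-2X/6-311+G(d,p)//B3LYP-D3(BJ)/def2-SVP in the gas phase, in electronic energy, between the separate, relaxed molecules of the two sides. The fifth provides a reaction energy of -12.9 kcal/mol at ωB97X-D/6-311+G(d,p)//B3LYP-D3(BJ)/def2-SVP in the gas phase, in electronic energy, between the separate, relaxed molecules of the two sides.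

What separates each single-point barrier from the one at the geometry's own level? For the first single point, going from B3LYP-D3(BJ)/def2-SVP to B3LYP/6-31G(d)//B3LYP-D3(BJ)/def2-SVP, in electronic energy in the gas phase, raises the barrier, counted from the separated molecules, by 5.7 kcal/mol. For the second, going from B3LYP-D3(BJ)/def2-SVP to PBE0-D3(BJ)/def2-SVP//B3LYP-D3(BJ)/def2-SVP, in electronic energy in the gas phase, lowers the barrier, counted from the separated molecules, by 3.3 kcal/mol. For the third, going from B3LYP-D3(BJ)/def2-SVP to M06-2X/6-31G(d)//B3LYP-D3(BJ)/def2-SVP, in electronic energy in the gas phase, raises the barrier, counted from the separated molecules, by 1.7 kcal/mol. For the fourth, going from B3LYP-D3(BJ)/def2-SVP to M06-2X/6-311+G(d,p)//B3LYP-D3(BJ)/def2-SVP, in electronic energy in the gas phase, raises the barrier, counted from the separated molecules, by 3.8 kcal/mol. For the fifth, going from B3LYP-D3(BJ)/def2-SVP to ωB97X-D/6-311+G(d,p)//B3LYP-D3(BJ)/def2-SVP, in electronic energy in the gas phase, raises the barrier, counted from the separated molecules, by 3.9 kcal/mol.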